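`[H]/[N:2]=[C:5](N)\[C:1](N)=[N:3]\O`

We start with the one thing that is changed: the group on N2. In `[H]/[N:2]=[C:5](N)\[C:1](N)=[N:3]\O` that nitrogen carries a hydrogen, in `N/[N:2]=[C:5](N)\[C:1](N)=[N:3]\O` an amino group, and every other atom stays as it is. The place matters to us. N2 is one end of the new bond, N3-N2, which forms and closes the ring of `N[c:5]1[nH:2][n:3](O)[c:1]1N` and of `N[c:5]1[c:1](N)[n:3](O)[n:2]1N`. The change therefore sits directly on a reacting atom. The other end, N3, keeps its hydroxy group in both members, and C1 and C5 each keep an amino group.

What do we want to know? How high is the barrier in each case? What charge sits on the two nitrogens as they meet? Where does the step end?

Before any energy goes on the board, the convention: energies are given in electronic energy at ωB97M-V/def2-TZVP//B3LYP-D3(BJ)/def2-SVP in the gas phase, unless something else is named, and a barrier is counted from the minimum at the reactant end of the path. For the two barriers, the calculation finds that from the hydrogen member to the amino member the barrier in electronic energy above the minimum at the reactant end of the path at ωB97M-V/def2-TZVP//B3LYP-D3(BJ)/def2-SVP in the gas phase goes down by 5.9 kcal/mol, from 74.4 kcal/mol to 68.5 kcal/mol.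

Now we look at each saddle point, where the reacting atoms form a ring of four atoms. On its place along the path, the transition state of the hydrogen member is late, while the transition state of the amino member is central.

For the charges we need one more convention: by bond order is meant the Wiberg bond order in the IAO basis, by charge the IAO charge, at B3LYP-D3(BJ)/def2-SVP. We begin at N2, the atom that bears the changed group. There the charge on N2 at the transition state of the amino member, -0.15 e, is more positive than that at the transition state of the hydrogen member, -0.39 e. Then we cross the new bond to its partner, N3, whose own substituent is untouched. Here the charge on N3 at the transition state of the amino member, -0.17 e, is more negative than that at the transition state of the hydrogen member, -0.08 e.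

Next we ask where the step ends, at the ring compounds drawn above. Computed from end to end, the reaction energy in electronic energy between the minima at the two ends of the path at ωB97M-V/def2-TZVP//B3LYP-D3(BJ)/def2-SVP in the gas phase for the hydrogen member, 59.5 kcal/mol, is higher than that for the amino member, 53.6 kcal/mol.

We return to the nitrogen with the hydroxy group for the last question. Which charge on N3 goes with which barrier?

In this pair the lower barrier in electronic energy above the minimum at the reactant end of the path at ωB97M-V/def2-TZVP//B3LYP-D3(BJ)/def2-SVP in the gas phase goes with the more negative charge on N3 at the transition state.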